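Look at the reactant, `Fc1cc(F)cc([C:9]([CH2:5][O:8][CH:7]=[CH2:2])=[CH2:1])c1`, and ask what sits on the reacting atoms. C9 carries the difluorophenyl ring and is joined to two carbons: the methylene end C1 and the methylene C5. C5 hangs on the oxygen O8, and O8 carries the vinyl group made of C7 and C2. What must change to reach `Fc1cc(F)cc([C:9](=[CH2:5])[CH2:1][CH2:2][CH:7]=[O:8])c1`? C2-C1 forms and O8-C5 breaks. C7-O8 rises to a double bond and C5-C9 rises to a double bond, while C2-C7 drops to a single bond and C9-C1 drops to a single bond. At the saddle point the reacting atoms form a ring of six atoms, in the boat shape.

How high would you place it from the structures alone? The forecaster reasoned that the aryl ring on the central allyl carbon could conjugate with the reacting array and should ease the climb somewhat. It reasoned that the remote fluorines would temper that help. The forecaster expected the boat shape to cost extra over a chair. The forecaster thought the reaction should release energy because a carbon-oxygen single bond and a carbon-carbon pi bond would be traded for a carbonyl group and a carbon-carbon single bond, and it thought the new alkene next to the ring would help too.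

Now you need a convention: unless something else is named, an energy here is an electronic energy at ωB97M-V/def2-TZVP on geometries from B3LYP-D3(BJ)/def2-SVP in the gas phase, and a barrier is counted from the reactant at its lowest located minimum. With that fixed, the calculation finds a barrier in electronic energy above the reactant at its lowest located minimum at ωB97M-V/def2-TZVP//B3LYP-D3(BJ)/def2-SVP in the gas phase that comes to 35.5 kcal/mol. On the height of the saddle point, the blind forecast of 33.0 kcal/mol for the barrier in electronic energy above the reactant at its lowest located minimum at ωB97M-V/def2-TZVP//B3LYP-D3(BJ)/def2-SVP in the gas phase lies 2.5 kcal/mol under the calculated value. The other side of the step shows a reaction energy of -18.5 kcal/mol in electronic energy between the separate, relaxed molecules of the two sides at ωB97M-V/def2-TZVP//B3LYP-D3(BJ)/def2-SVP in the gas phase. The blind forecast of -22.0 kcal/mol for the reaction energy in electronic energy between the separate, relaxed molecules of the two sides at ωB97M-V/def2-TZVP//B3LYP-D3(BJ)/def2-SVP in the gas phase lies 3.5 kcal/mol under the calculated value.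

What do other levels make of the same geometries? Set side by side, the barrier in electronic energy above the reactant at its lowest located minimum in the gas phase, always with the saddle point and the minima on both sides as optimised at B3LYP-D3(BJ)/def2-SVP, comes to 30.6 kcal/mol at B3LYP-D3(BJ)/def2-SVP, 36.7 kcal/mol at M06-2X/def2-TZVP, 31.5 kcal/mol at PBE0-D3(BJ)/def2-TZVP, 35.6 kcal/mol at ωB97X-D/def2-TZVP and 35.5 kcal/mol at ωB97M-V/def2-TZVP. Against the geometry's own level, going from B3LYP-D3(BJ)/def2-SVP to M06-2X/def2-TZVP//B3LYP-D3(BJ)/def2-SVP, in electronic energy in the gas phase, raises the barrier, counted from the reactant at its lowest located minimum, by 6.1 kcal/mol. Likewise, going from B3LYP-D3(BJ)/def2-SVP to ωB97X-D/def2-TZVP//B3LYP-D3(BJ)/def2-SVP, in electronic energy in the gas phase, raises the barrier, counted from the reactant at its lowest located minimum, by 5.0 kcal/mol. Finally, going from B3LYP-D3(BJ)/def2-SVP to PBE0-D3(BJ)/def2-TZVP//B3LYP-D3(BJ)/def2-SVP, in electronic energy in the gas phase, moves the barrier, counted from the reactant at its lowest located minimum, by 0.9 kcal/mol, which counts as about the same.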